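On seeing `C[CH:9]1O[CH:6]1[CH:2]=[C:8]=N` beside `[H]/N=[C:8]1\[CH:2]=[CH:6]O[CH:9]1C`, the forecaster thought of a ring expansion, in which the three-membered oxygen ring would give up one carbon-carbon bond to build a five-membered ring. The drawn structures show what has to change. In the reactant C9 and C6 are the two carbons of the three-membered ring, C9 bears the methyl group, and C6 bears the chain of C2, C8 and the nitrogen. In the product C9 is bonded to C8, the ring holds five atoms, and the nitrogen stands outside the ring on C8. Between the two pictures C9-C6 breaks and C9-C8 forms. The reacting atoms C9, C6, C2 and C8 make a ring of four atoms at the saddle point.

The forecaster reasoned that a shift of a saturated carbon over three atoms would have no comfortable geometry. It reasoned that the opening should therefore separate charge, with positive character expected on C9 and negative character expected on C6. The forecaster argued that the ring oxygen and the methyl group would support the positive centre. It thought that the negative charge could spread through C2 to C8 and the nitrogen, and that C8 should be the natural place for the new bond. Even with this help, the forecaster expected a cost for breaking a carbon-carbon bond while the new partner would still be distant. From that cost it guessed its barrier. The forecaster pictured the old bond as stretched at the saddle point and expected the new contact to be longer than the old one. It judged that the transition state would be central.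

Now the saddle point itself. The calculation gives lengths of 1.93 Å for C9-C6 and 2.32 Å for C9-C8 at the transition state. How much bonding these distances carry is a matter of bond orders, and the charges are IAO charges and the bond orders are of Wiberg's kind, in the IAO basis, at B3LYP-D3(BJ)/def2-SVP on the data set's geometries. The calculation gives a bond order of 0.51 for C9-C6 at the transition state and a bond order of 0.25 for C9-C8. On the share of each change: C9-C6 has made 47% of its change in bond order, and C9-C8 has made 26% of its change in bond order. The two bonds of the chain between them show a bond order of 1.56 for C8-C2 and a bond order of 1.25 for C6-C2. For the separation of charge, the calculation gives 0.01 e on C9 and 0.10 e on C6, with 0.21 e on C8. By these charges, the guess of positive character on C9 and negative character on C6 does not hold: C9 is nearly neutral and C6 is positive.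

The height of this saddle point is the next question, and here the level is B3LYP-D3/TZVP in the gas phase and the energies are given in electronic energy, unless something else is named; a barrier is counted from the reactant as the data set optimised it on its own. The saddle point and the energies, at B3LYP-D3/TZVP, come from the RGD1 data set, which assigned the saddle point to this reaction with a trained classifier and reports no path followed from it at a DFT level; ours, on the data set's geometries, are the bond orders and charges, at B3LYP-D3(BJ)/def2-SVP. The data set lists this step in the opposite direction: the side told here as the reactant is the one that it lists as the product, and the barrier told here is counted from the data set's own energies of the saddle point and of that side. The calculation gives a barrier in electronic energy at B3LYP-D3/TZVP in the gas phase (above the reactant as the data set optimised it on its own) that comes to 57.2 kcal/mol. The two sides differ by a reaction energy of -35.6 kcal/mol in electronic energy at B3LYP-D3/TZVP in the gas phase (between the molecules of the two sides, each as the data set optimised it on its own). For the back reaction the calculation gives a reverse barrier of 92.8 kcal/mol in electronic energy at B3LYP-D3/TZVP in the gas phase (above the product as the data set optimised it on its own).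

The verdicts come item by item. On the breaking bond: the blind forecast of 2.15 Å for C9-C6 at the transition state came out 0.22 Å too long. On the forming bond: the forecast of 2.45 Å for C9-C8 came out 0.13 Å too long, which counts as a hit. On the height of the saddle point: the blind forecast of 37.0 kcal/mol for the barrier in electronic energy at B3LYP-D3/TZVP in the gas phase (above the reactant as the data set optimised it on its own) came out 20.2 kcal/mol too low. On the look of the saddle point: the blind forecast that the transition state would be central does not hold: this is an early transition state.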